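Which bonds are new and which are gone in `CC[S@:4](=O)[O:5][CH2:6][C:8]#[C:7]C(C)(C)C>>CC[S@:4](=O)(=[O:5])[C:7](C(C)(C)C)=[C:8]=[CH2:6]`, and what is the molecule on each side? On the reactant side, S4 carries an ethyl group, a doubly bonded oxygen and the singly bonded O5; O5 is bonded to the methylene carbon C6, C6 to the alkyne carbon C8, and the other alkyne carbon, C7, carries a tert-butyl group. As drawn, from left to right, this step is a [2,3] rearrangement of a propargyl sulfinate to an allenyl sulfone. On the product side, S4 has four neighbours: the ethyl carbon, the two doubly bonded oxygens and C7. The carbon chain of the product is an allene, with C8 in the middle, double bonds to C7 and to C6, and C6 as a methylene end. The new bond is C7-S4, which joins the sulfur to the carbon bearing the tert-butyl group. The bond that is gone is C6-O5, which leaves O5 attached to S4 alone. O5-S4 rises to a double bond. C8-C6 rises to a double bond. C7-C8 is a triple bond in the reactant and a double bond in the product. The five atoms S4, O5, C6, C8 and C7 form the ring of the transition state. One set of geometries, optimised at B3LYP-D3(BJ)/def2-SVP, serves both levels; all energies are electronic energies in the gas phase; by reaction energy is meant the difference between the reactant and the product, each at its lowest located minimum. The reaction energy of this step is -8.4 kcal/mol at M06-2X/def2-TZVP, -11.3 kcal/mol at ωB97M-V/def2-TZVP, a shift of -2.9 kcal/mol. Within the class, over 78 counted steps, the median shift is -3.1 kcal/mol and eight of ten fall between -3.6 kcal/mol and -2.5 kcal/mol; this step is among those counted and lies inside that span. For a further step of this class, the reaction energy at ωB97M-V/def2-TZVP is estimated as the one at M06-2X/def2-TZVP less 3.1 kcal/mol, allowing 0.6 kcal/mol (how far that span reaches from its median); the margin tells how well the one level can stand in for the other in this class, not how accurate either is. Applied to this step, the rule turns -8.4 kcal/mol into -11.5 kcal/mol (less 3.1 kcal/mol); at ωB97M-V/def2-TZVP the calculation gives -11.3 kcal/mol; the difference, 0.2 kcal/mol, is inside the margin.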